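I start with what has to change in `O=C(C(F)(F)F)[c:6]1[c:2]([O:9][CH2:7][CH:8]=[CH2:4])[cH:1]c[cH:10][cH:12]1>>O=C(C(F)(F)F)[C@@:6]1([CH2:4][CH:8]=[CH2:7])[C:2](=[O:9])[CH:1]=C[CH:10]=[CH:12]1`: C6-C4 forms and O9-C7 breaks.

Now I read the left side. O9 sits on the ring carbon C2 and carries the chain C7, C8, C4, with a double bond between C8 and C4. The neighbouring ring carbon C6 bears the ketone group with its trifluoromethyl group. Now the right side. C4 hangs on C6, and C6 has four carbon neighbours. C7 is a free methylene end, and O9 has C2 as its one partner. I can write the remaining changes down from the drawing. C2-O9 rises to a double bond. C7-C8 rises to a double bond. C8-C4 drops to a single bond. C6-C2 drops to a single bond, and so do C12-C6 and C2-C1. C10-C12 gains double-bond character. The carbon ring keeps its six atoms and ends as a ring ketone with two carbon-carbon double bonds.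

The step drawn here, read from left to right, is a Claisen-type [3,3]-sigmatropic rearrangement of an allyl vinyl or allyl aryl ether, sulfide or amine.

The saddle point and the minima on both sides were optimised at B3LYP-D3(BJ)/def2-SVP in gas phase. At that saddle point, six of the labelled atoms form a ring with the shape of a boat, and a bond that changes lies outside it. Every other level is a single point on these structures.

That leaves me with open questions. Which way does the barrier shift at each other level, and by how much? How high is the barrier at each one? For the energies from here on, unless the sentence names something else, read every energy as electronic energy at B3LYP-D3(BJ)/def2-SVP in the gas phase and every barrier as measured from the reactant at its lowest located minimum.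

I take the shifts one at a time. I begin with the level that keeps the basis set of the geometry's own level. From B3LYP-D3(BJ)/def2-SVP to B3LYP/def2-SVP//B3LYP-D3(BJ)/def2-SVP the barrier, counted from the reactant at its lowest located minimum, rises by 4.3 kcal/mol; both barriers are in electronic energy in the gas phase. Next I change the basis set. From B3LYP-D3(BJ)/def2-SVP to B3LYP-D3(BJ)/def2-TZVP//B3LYP-D3(BJ)/def2-SVP the barrier, counted from the reactant at its lowest located minimum, falls by 1.5 kcal/mol; both barriers are in electronic energy in the gas phase. Then I change functional and basis set at once. From B3LYP-D3(BJ)/def2-SVP to ωB97X-D/6-311+G(d,p)//B3LYP-D3(BJ)/def2-SVP the barrier, counted from the reactant at its lowest located minimum, rises by 5.1 kcal/mol; both barriers are in electronic energy in the gas phase.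

Now I want the barriers themselves, in the same order. Level after level on the same structures (the saddle point and the minima on both sides, from B3LYP-D3(BJ)/def2-SVP), the barrier in electronic energy above the reactant at its lowest located minimum in the gas phase reads 38.6 kcal/mol at B3LYP-D3(BJ)/def2-SVP, 42.9 kcal/mol at B3LYP/def2-SVP, 37.1 kcal/mol at B3LYP-D3(BJ)/def2-TZVP and 43.7 kcal/mol at ωB97X-D/6-311+G(d,p).

I turn to the two ends of the path. Where does the product `C=CC[C@@]1(C(=O)C(F)(F)F)C=CC=CC1=O` stand against the reactant `C=CCOc1ccccc1C(=O)C(F)(F)F`? I go through the same four levels in the same order. I begin with a reaction energy that comes to 14.1 kcal/mol between the reactant and the product, each at its lowest located minimum, in electronic energy at B3LYP-D3(BJ)/def2-SVP in the gas phase. Next comes a reaction energy that comes to 17.3 kcal/mol between the reactant and the product, each at its lowest located minimum, in electronic energy at B3LYP/def2-SVP//B3LYP-D3(BJ)/def2-SVP in the gas phase. Then comes a reaction energy that comes to 13.5 kcal/mol between the reactant and the product, each at its lowest located minimum, in electronic energy at B3LYP-D3(BJ)/def2-TZVP//B3LYP-D3(BJ)/def2-SVP in the gas phase. The remaining level gives a reaction energy that comes to 10.3 kcal/mol between the reactant and the product, each at its lowest located minimum, in electronic energy at ωB97X-D/6-311+G(d,p)//B3LYP-D3(BJ)/def2-SVP in the gas phase.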